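What could the forecaster see, and what not? It had the drawn structures, the list of bonds that change, and the level and medium of the calculation. It had no energy, no length and no bond order.

The structures themselves say this much. The reactant `[H]/[N:5]=[C:8](/C)C[CH2:6][NH:1][OH:9]` carries an imine at C8 and a hydroxylamine end on C6. In the step C6-C8 forms and C6-N1 breaks, while H9 passes across: O9-H9 breaks and N5-H9 forms. The products are `CC1(N)CC1`, with a three-membered ring, and `N=O`.

The forecaster reasoned that four bonds changing at once would demand heavy reorganisation at the saddle point. It thought that the new carbon-carbon bond would offer only a weak driving force, since the ring it closes should cost energy. The forecaster mistook the departing fragment for a good leaving group, though an unactivated hydroxylamine is a poor one, and it thought the passage of H9 from oxygen to nitrogen would be favourable. The forecaster concluded that the barrier should be high, yet that these two supposed helps would keep the step from being prohibitive. For the geometry, the forecaster pictured C6-N1 as stretched beyond its normal length, because it thought this cleavage would drive the closure. It expected C6-C8 to be still long, since it reasoned that the ring closure would come late. The forecaster assumed the bonding changes to be midway, so the saddle point should sit centrally.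

What has to be known to begin with? The geometry of the saddle point. In the optimised structure the reacting atoms form a ring of six atoms, and the vibrational analysis has a single imaginary frequency of 412i cm-1. The forming carbon-carbon contact appears as C6-C8 measuring 2.06 Å at the transition state. The forecast of 2.15 Å for C6-C8 is 0.09 Å longer than the calculated value and counts as a hit. How long is the bond to the departing nitrogen? It starts as C6-N1 measuring 1.45 Å at the reactant end of the path, and the saddle point shows C6-N1 measuring 2.07 Å at the transition state. On that length, the forecast of 1.95 Å for C6-N1 is 0.12 Å shorter than the calculated value and counts as a hit.

How high is the climb? A convention comes in here: barriers are counted from the minimum at the reactant end of the path; unless something else is named they are given in electronic energy, in the gas phase, at ωB97M-V/def2-TZVP//B3LYP-D3(BJ)/def2-SVP. The calculation finds a barrier in electronic energy above the minimum at the reactant end of the path at ωB97M-V/def2-TZVP//B3LYP-D3(BJ)/def2-SVP in the gas phase that comes to 67.3 kcal/mol. The blind forecast of 47.0 kcal/mol for the barrier in electronic energy above the minimum at the reactant end of the path at ωB97M-V/def2-TZVP//B3LYP-D3(BJ)/def2-SVP in the gas phase lies 20.3 kcal/mol under the calculated value.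

How far have the bonds come at the top? One note on the yardstick: the charges are IAO charges and the bond orders are of Wiberg's kind, in the IAO basis, at B3LYP-D3(BJ)/def2-SVP. For the transfer of H9, O9-H9 stands at 81% of its change in bond order at the transition state, and N5-H9 stands at 79% of its change in bond order. For the two bonds at C6, C6-N1 stands at 54% of its change in bond order, and C6-C8 stands at 37% of its change in bond order. Over the set, on average the four forming and breaking bonds stand at 63% of their change in bond order. Where does that place the saddle point on the path? As to its position, the blind forecast that the transition state would be central does not hold: this is a late transition state.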